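What sits at the reacting atoms? In `[CH2:7]=[N+:3]=[N-:1].COC[C:9](C)=[CH2:2]>>COC[C@:9]1(C)[N:1]=[N:3][CH2:7][CH2:2]1`, C9 carries a methyl group and a methoxymethyl group, and C2 is a methylene end. As drawn, from left to right, this step is a 1,3-dipolar cycloaddition of a diazo compound to an alkene.

What is each molecule? In the diazo compound `[CH2:7]=[N+:3]=[N-:1]`, C7 is a methylene carbon double-bonded to N3, which bears a formal positive charge, and the end atom N1 bears a formal negative charge. The alkene `[CH2:2]=[C:9](C)COC` has its double bond between C2 and C9. The single product `COC[C@@:9]1(C)[CH2:2][CH2:7][N:3]=[N:1]1` is a neutral five-membered ring of C9, N1, N3, C7 and C2, with a double bond between the two nitrogens.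

Which bonds change? C7-C2 and N1-C9 are new on the product side. C7-N3 drops to a single bond. C2-C9 drops to a single bond.

What does C9 hold in the product? It bears N1, C2, the methyl group and the methoxymethyl group, and it is drawn as a stereocentre of one configuration.

Electronic energies in the gas phase are used throughout; reaction energies are differences between the separate, relaxed molecules of the two sides; one set of geometries, optimised at B3LYP-D3(BJ)/def2-SVP, serves both levels. At B3LYP-D3(BJ)/def2-SVP this step's reaction energy is -36.0 kcal/mol; at B3LYP-D3(BJ)/def2-TZVP it is -31.5 kcal/mol; that is a shift of +4.5 kcal/mol. Among the 719 steps counted for this class, the shift has its median at +4.7 kcal/mol; +3.8 kcal/mol to +6.3 kcal/mol holds eight of ten; this step is among those counted and lies inside that span. On a further step of the class, the class's rule gives its reaction energy at B3LYP-D3(BJ)/def2-TZVP as the one at B3LYP-D3(BJ)/def2-SVP plus 4.7 kcal/mol, give or take 1.6 kcal/mol (how far the span above reaches from its median); that margin is on the change of level alone. For this step the rule yields -36.0 kcal/mol plus 4.7 kcal/mol, that is -31.3 kcal/mol; the value computed at B3LYP-D3(BJ)/def2-TZVP is -31.5 kcal/mol, 0.2 kcal/mol away, inside the margin. On the same geometries the more reliable ωB97M-V/def2-TZVP gives this step a reaction energy of -41.4 kcal/mol.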